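`C=[C:3]=[N:9][CH2:2]N`

How does this open chain close into a ring, and what becomes of the hydrogen on the way?

Let us begin with the ring of four atoms in which the bonds change: C2, C3, N9 and H2. The reaction as drawn is `C=[C:3]=[N:9][CH2:2]N>>C=[C:3]1[NH:9][CH:2]1N`.

Look first at the left side. C3 carries two double bonds, one to the methylene end and one to N9. N9 is joined by a single bond to C2, and C2 bears the amino group and H2. Now the right side. The product as drawn holds a three-membered ring, and the methylene end stands outside that ring. The nitrogen of the ring carries a hydrogen, and one of its carbons carries the amino group.

Comparing the two sides tells us which bonds are at stake. Two bonds form: C2-C3 closes, and N9-H2 is a new bond. C2-H2 breaks, so H2 moves from carbon to nitrogen. N9-C3 drops to a single bond.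

That much anyone can read from the drawing. The drawing leaves several questions open. How high is the way across? Where along the path does the transition state lie? Do the bonds change together or one after the other, and does the step pass through one stage or more?

To follow the path we need two conventions. Unless something else is named, an energy here is an electronic energy at B3LYP-D3(BJ)/def2-SVP in the gas phase, and a barrier is counted from the minimum at the reactant end of the path. The bond orders are of Wiberg's kind, in the IAO basis.

Three bonds give us our view along the way: C2-C3, N9-H2 and C2-H2. Two of them are bonds that form, and one is a bond that breaks. The question at each stop is the same: how close have C2 and C3 come, and where does H2 stand between C2 and N9? On the climb, at 25% of the stretch of the path in which the bonds change the electronic energy at B3LYP-D3(BJ)/def2-SVP in the gas phase is 51.1 kcal/mol above the minimum at the reactant end of the path, with C2-C3 at 1.91 Å (bond order 0.32), N9-H2 at 2.10 Å (0.00), C2-H2 at 1.08 Å (0.92).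

Next, look to the top of the climb and ask where it lies. The transition state lies at 73% of the stretch of the path in which the bonds change. Judged by how far the bond changes have come, the transition state is central.

Now the height of that top. For the saddle point, the calculation gives a barrier of 69.9 kcal/mol in electronic energy above the minimum at the reactant end of the path at B3LYP-D3(BJ)/def2-SVP in the gas phase. Beside it stands a barrier of 68.0 kcal/mol in electronic energy above the minimum at the reactant end of the path at ωB97M-V/def2-TZVP//B3LYP-D3(BJ)/def2-SVP in the gas phase.

Now the bonds themselves. How many stages does the step have? Along the path the bonds change in one stage. And what of the sequence? Along the path C2-C3 changes before N9-H2, and along the path C2-C3 changes before C2-H2. Which bonds have come further at the saddle point itself? C2-C3 is further along than N9-H2 at the transition state, and at the transition state, C2-H2 is less advanced than C2-C3. Where on the stretch does each bond reach its midway mark? C2-C3 is half changed at 43% of the stretch of the path in which the bonds change, N9-H2 is half changed at 81% of that stretch, and C2-H2 is half changed at 80% of that stretch.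

Now watch H2 again, with the same three bonds in view. At 97% of the stretch of the path in which the bonds change the electronic energy at B3LYP-D3(BJ)/def2-SVP in the gas phase is 50.8 kcal/mol above the minimum at the reactant end of the path, with C2-C3 at 1.46 Å (bond order 0.99), N9-H2 at 1.05 Å (0.80), C2-H2 at 1.63 Å (0.11). The point at 97% of that stretch is not the path's end: its energy stands 35.9 kcal/mol above the minimum at the product end of the path. The step as a whole carries a reaction energy of 14.9 kcal/mol in electronic energy between the minima at the two ends of the path at B3LYP-D3(BJ)/def2-SVP in the gas phase.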